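Start with what sits on the reacting atoms. The alkene `C/[CH:2]=[CH:7]\OC(F)(F)F` has a methyl on C2 and a trifluoromethoxy group on C7, drawn cis to each other. The other alkene, `C/[CH:2]=[CH:7]\C(F)(F)F`, keeps the methyl on C2 and carries a trifluoromethyl group on C7. The nitrone `[O-:4][N+:6]1=[CH:3]CCCC1` is the same in both: a six-membered ring with N6 in it, O4 on N6, and C3 double-bonded to N6. Drawn in full, the trifluoromethoxy reaction is `C1CC[CH:3]=[N+:6]([O-:4])C1.C/[CH:2]=[CH:7]\OC(F)(F)F>>C[C@@H:2]1[C@H:3]2CCCC[N:6]2[O:4][C@@H:7]1OC(F)(F)F`. Two bonds form, C3-C2 and O4-C7, and a ring of five atoms closes through N6. C3-N6 drops to a single bond, and C2-C7 does too. The one change sits directly on an atom that gains a bond: C7 is where O4 arrives. In the trifluoromethoxy group an oxygen touches C7, and in the trifluoromethyl group a carbon does.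

Reasoning from the drawings, before any numbers. The forecaster reasoned that the trifluoromethyl group would withdraw electrons inductively and lower the alkene's empty orbital. The forecaster then took C7 to be a favourable, positively polarised site for the negatively polarised O4, which is probably mistaken: a trifluoromethyl group usually makes the far carbon, here C2, the more positive end. The forecaster thought that the three fluorines would weaken any donation from the trifluoromethoxy oxygen. That group was expected to raise the filled orbital too slightly to help and to leave the empty orbital less lowered. Its oxygen should also repel O4 through its lone pairs where the new bond forms. The forecaster concluded that the trifluoromethyl member would have the lower barrier, and it guessed a size for the gap.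

Unless the sentence names something else, read every energy as electronic energy at ωB97M-V/def2-TZVP on geometries from B3LYP-D3(BJ)/def2-SVP in the gas phase and every barrier as measured from the separated molecules. Concerning the ordering of the two members, the blind forecast that the trifluoromethyl member would have the lower barrier holds: the barrier in electronic energy above the separated molecules at ωB97M-V/def2-TZVP//B3LYP-D3(BJ)/def2-SVP in the gas phase for the trifluoromethoxy member, 14.9 kcal/mol, is higher than that for the trifluoromethyl member, 13.3 kcal/mol. The blind forecast of 2.0 kcal/mol for the gap by which the trifluoromethyl member would lie below the other, both barriers taken in electronic energy above the separated molecules at ωB97M-V/def2-TZVP//B3LYP-D3(BJ)/def2-SVP in the gas phase, came out 0.4 kcal/mol too large, which counts as a hit. Member against member, the barrier in electronic energy above the separated molecules at ωB97M-V/def2-TZVP//B3LYP-D3(BJ)/def2-SVP in the gas phase of the trifluoromethoxy member lies 1.6 kcal/mol above that of the trifluoromethyl member.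

Now each transition state, bond by bond. The trifluoromethoxy structure has 2.16 Å for C3-C2 and 2.12 Å for O4-C7 at the transition state of the trifluoromethoxy member, and the trifluoromethyl structure has 2.12 Å for C3-C2 and 2.11 Å for O4-C7 at the transition state of the trifluoromethyl member.

The varied group stands on C7. The bond to ask about is O4-C7, the one that closes on that carbon. For what comes next, by bond order is meant the Wiberg bond order in the IAO basis, at B3LYP-D3(BJ)/def2-SVP. The two members are about the same in the O4-C7 distance, the share of its change in bond order that C3-C2 has made and the share of its change in bond order that O4-C7 has made, all at the transition state.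

Then C3-C2, one atom away from the varied group, on the carbon with the methyl. At this bond, C3-C2 at the transition state of the trifluoromethyl member, 2.12 Å, is shorter than that bond at the transition state of the trifluoromethoxy member, 2.16 Å. Placing the step along its path, the transition state is early in both members.

Where does the step end? The reaction energy in electronic energy between the separate, relaxed molecules of the two sides at ωB97M-V/def2-TZVP//B3LYP-D3(BJ)/def2-SVP in the gas phase for the trifluoromethoxy member, -41.0 kcal/mol, is lower than that for the trifluoromethyl member, -34.5 kcal/mol.

Last, the two barriers again at the level used for the geometries: the barrier in electronic energy above the separated molecules at B3LYP-D3(BJ)/def2-SVP in the gas phase for the trifluoromethoxy member, 9.8 kcal/mol, is higher than that for the trifluoromethyl member, 7.6 kcal/mol.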